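How high is the barrier when one aromatic ring swings past its neighbour? OrbMol v2 (a neural network potential) produced both energies and geometries. The two drawings are `[CH:2](=O)[c:4]1[c:8]([n:3]n(c1)-c1ccccc1)-[c:7]1[cH:6]ccc[c:1]1O`, molecule A, and `c1c(nnn1Cc1ccccc1)[CH2:10][O:11][c:18]1[c:9](-[c:14]2[c:13]([CH:12]=O)cn([n:15]2)-c2ccccc2)[cH:16]ccc1`, molecule B. The step, each time, is the passage of two linked aromatic rings through one plane. In both drawings the axis joins a carbon of a pyrazole ring to a carbon of a benzene ring, and the pyrazole half is identical, with a phenyl group on one nitrogen and an aldehyde group on the ring carbon beside the axis. The difference sits on the oxygen of the benzene ring: in A it carries a hydrogen, and in B a methylene linked to a triazole ring with a benzyl group on it. My routine for a turn like this is to list the ring atoms flanking the axis, note what each one carries, pair them up as they go by, and then read the geometry at each point along the path. A goes first.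

Around C8-C7 of molecule A, C4 bears an acyl carbon, N3 is bare, C1 bears a hydroxy group and C6 bears a hydrogen. In the flat form of molecule A C4 lines up with C6, and N3 with C1. The twist about C8-C7 of molecule A is about 30° at the outset, 1° at the top and about 30° at the finish. Where C4 of molecule A passes C6, H2···H6 closes to 1.83 Å at the top. The scale is gas-phase electronic energy, from the starting minimum. The whole pass costs a 1.7 kcal/mol barrier for molecule A. One starting conformer of each molecule was followed. End minus start of molecule A comes to 0.3 kcal/mol, and the two count as level.

Now the same routine for B, keeping an eye on the triazole arm as the rings go by. Of the four atoms beside the axis of molecule B, C13 bears an acyl carbon, N15 is bare, C18 bears an ether oxygen and C16 bears a hydrogen. Going through the plane brings C13 of molecule B past C16 and N15 past C18. The twist about C14-C9 of molecule B is about 55° at the outset, 4° at the top and about 55° at the finish. At the top, where C13 of molecule B meets C16, H12···H16 is down to 1.78 Å. Where N15 of molecule B passes C18, the nearest approach is N15···O11 at 2.65 Å. A turn about C18-O11 of molecule B comes with the motion. The angle C14-C9-C18 of molecule B reads 124° at the top, against 121° at the outset and 123° at the finish. C14-C9 of molecule B is 1.48 Å at all three points. Getting over the top takes a 7.6 kcal/mol barrier for molecule B. Each molecule has one located transition state here, and others may exist. The end minus the start of molecule B comes to 0.3 kcal/mol, and the two count as level.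

Side by side, the two numbers give the comparison I was after. Molecule A passes over a barrier 5.9 kcal/mol lower than that of molecule B. I read that gap with the triazole arm of B in view. These molecules differ in more than the groups next to the axis. One last note for these notes concerns where the energies come from. The potential imitates ωB97M-V in def2-TZVPD.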